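Start with the drawing in front of you, and with the groups at its two ends: `C/[N:5]=[CH:3]/[CH-:1][N+:2]#[C:9]c1ccc(Br)cc1>>C[n:5]1[cH:3][cH:1][n:2][c:9]1-c1ccc(Br)cc1`. As drawn, from left to right, this step is a ring closure of a C-imidoyl nitrile ylide to an imidazole. Which groups sit at the reacting atoms? N5 carries a methyl group and is joined by a double bond to C3, which bears one hydrogen. C9 carries a para-bromophenyl group and is joined by a triple bond to N2. C1, with one hydrogen of its own, links C3 and N2 in an open chain. Where are the formal charges? You read a plus on N2 and a minus on C1. And the right-hand side? It is a neutral molecule with no formal charges, a five-membered ring that runs N5, C3, C1, N2, C9. In that ring the methyl group stands on N5 and the para-bromophenyl group on C9, on neighbouring atoms. What is new? C9-N5 forms, and that new bond closes the ring. What is gone? No bond breaks. In a Kekulé drawing of the ring, C3-N5 drops to a single bond, C1-C3 rises to a double bond, and C9-N2 drops to a double bond. All energies are electronic energies in the gas phase; one set of geometries, optimised at B3LYP-D3(BJ)/def2-SVP, serves both levels; reaction energies are differences between the reactant and the product, each at its lowest located minimum. At M06-2X/def2-TZVP this step's reaction energy is -64.8 kcal/mol; at ωB97M-V/def2-TZVP it is -66.2 kcal/mol; the shift is -1.4 kcal/mol. Within the class, over 77 counted steps, the shift has a median of -1.7 kcal/mol, eight of ten from -2.6 kcal/mol to -1.3 kcal/mol; this step is among those counted and lies inside that span. As to a further step of the class, the estimate of the reaction energy at ωB97M-V/def2-TZVP is the value at M06-2X/def2-TZVP less 1.7 kcal/mol, give or take 0.9 kcal/mol, that span's farthest reach from its median; such a margin covers the move from one level to the other and says nothing of the error left at the second; 0.9 kcal/mol of margin on a median of 1.7 kcal/mol is more than half: what carries to a further step is the direction of the shift more than its size. For this step the rule yields -64.8 kcal/mol less 1.7 kcal/mol, that is -66.5 kcal/mol; the value computed at ωB97M-V/def2-TZVP is -66.2 kcal/mol, 0.3 kcal/mol away, inside the margin; the rule aside, 1.4 kcal/mol separates the value at M06-2X/def2-TZVP from the value at ωB97M-V/def2-TZVP.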